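I start with the frontier orbitals. Partner A is `N#CC[C:2]#[N+:4][S-:5]`, which bears C2, N4 and S5, and partner B is `[O:9]=[CH:8]c1cccc(OC(F)(F)F)c1`, which bears C8 and O9. Partner A has the HOMO of partner A at -6.3 eV at B3LYP-D3(BJ)/def2-SVP and the LUMO of partner A at -1.1 eV at B3LYP-D3(BJ)/def2-SVP. Partner B has the HOMO of partner B at -7.4 eV at B3LYP-D3(BJ)/def2-SVP and the LUMO of partner B at -2.3 eV at B3LYP-D3(BJ)/def2-SVP. I pair each occupied level with the empty level across the way. Which pairing is the closer one? The gap from the HOMO of partner B to the LUMO of partner A at B3LYP-D3(BJ)/def2-SVP, 6.3 eV, is larger than the gap from the HOMO of partner A to the LUMO of partner B at B3LYP-D3(BJ)/def2-SVP, 4.1 eV. I keep that in hand and turn to the drawing.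

The whole change, as drawn, is `N#CC[C:2]#[N+:4][S-:5].FC(F)(F)Oc1cccc([CH:8]=[O:9])c1>>N#CC[C:2]1=[N:4][S:5][C@@H:8](c2cccc(OC(F)(F)F)c2)[O:9]1`. The step drawn here, read from left to right, is a 1,3-dipolar cycloaddition of a nitrile sulfide to a carbonyl group. Now I read the atoms. In partner A, C2 is drawn triply bonded to N4, and N4 carries S5. The formal plus sits on N4 and the formal minus on S5. C2 also holds a methylene group, and that group ends in a cyano group. In partner B, C8 is the aldehyde carbon, doubly bonded to O9 and joined to a benzene ring. That ring carries a trifluoromethoxy group in the meta position. Two bonds must form: C2-O9 and S5-C8. The product is a five-membered ring. C2-N4 is drawn triple on the left and double on the right. O9-C8 drops to a single bond.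

So I have three questions. How long are the new contacts at the saddle point? How far has each bond come? Which partner gives up charge?

I take geometry now. The saddle point has a single imaginary frequency of 361i cm-1. Its structure shows C2-O9 at 1.92 Å and S5-C8 at 2.61 Å at the transition state. The path closes with a C2-O9 distance of 1.37 Å at the product end of the path and an S5-C8 distance of 1.89 Å. What does the mode stretch? C2-O9 makes up 78% of the stretching of the two forming bonds in the imaginary mode. Its counterpart reads this way: S5-C8 makes up 22% of the stretching of the two forming bonds in the imaginary mode.

Next I need bond orders and charges. The bond orders are of Wiberg's kind, in the IAO basis and the charges are IAO charges, at B3LYP-D3(BJ)/def2-SVP. The bond order of C2-O9 at the transition state, 0.34, and that of S5-C8, 0.34, are about the same. On average the two forming bonds stand at 34% of their change in bond order at the transition state. I note a synchronicity of 0.95 at the transition state. The two old multiple bonds stand at C2-N4 with a bond order of 2.22 at the transition state and O9-C8 with a bond order of 1.50. Where on the path does this point lie? The transition state is early. How many stages are there? The path has a single stage.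

Now the charge. Partner A has given up 0.12 e of charge at the transition state. On the other side, partner B has taken up 0.12 e of charge at the transition state. The sulfur atom carries -0.10 e on S5 at the reactant end of the path, and then 0.02 e on S5 at the transition state.

Only the energies remain. The level is ωB97M-V/def2-TZVP//B3LYP-D3(BJ)/def2-SVP in the gas phase and the energies are given in electronic energy with zero-point energy, unless something else is named; a barrier is counted from the complex of the two partners. How high is the climb? The calculation gives a barrier of 12.2 kcal/mol in electronic energy with zero-point energy above the complex of the two partners at ωB97M-V/def2-TZVP//B3LYP-D3(BJ)/def2-SVP in the gas phase. Where does the step end? It ends with a reaction energy of -29.8 kcal/mol in electronic energy with zero-point energy between the minima at the two ends of the path at ωB97M-V/def2-TZVP//B3LYP-D3(BJ)/def2-SVP in the gas phase.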